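On seeing `O=[N+]([O-])c1ccc([C:6]#[N+:3][CH2-:8])cc1.C/[CH:7]=[CH:9]\C=O>>C[C@@H:7]1[C:6](c2ccc([N+](=O)[O-])cc2)=[N:3][CH2:8][C@@H:9]1C=O`, the forecaster pictured the three atoms C6, N3 and C8 adding across the double bond between C7 and C9. The step drawn here, read from left to right, is a 1,3-dipolar cycloaddition of a nitrile ylide to an alkene. Partner A is `[CH2-:8][N+:3]#[C:6]c1ccc([N+](=O)[O-])cc1`, which bears N3, C6 and C8, and partner B is `C/[CH:7]=[CH:9]\C=O`, which bears C7 and C9. In partner A, C6 bears an aryl ring with a nitro group, N3 stands in the middle of the chain, and C8 is a methylene end. In partner B, C7 bears a methyl group and C9 bears an aldehyde group. Two bonds form, C6-C7 and C8-C9, while C6-N3 drops from a triple to a double bond and C7-C9 drops to a single bond. The drawn product holds a five-membered ring with one nitrogen atom and one carbon-nitrogen double bond.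

The forecaster reasoned that C6 with its aryl ring would be the more nucleophilic end of partner A. It reasoned that C8 would offer less donor character beside the positive nitrogen. The forecaster judged that C7 would be the electrophilic carbon of partner B, at the position beta to the aldehyde group. The forecaster expected C6-C7 to be the dominant contact and C8-C9 to close later. The nitro group should draw charge out of partner A and make it less reactive. Both partners should still be reactive, and the forecaster concluded that a definite barrier above their complex should come out of that balance. The forecaster judged that a high-energy partner A and a strongly exergonic step should put the transition state early, with both forming bonds still long.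

The calculation starts from the frontier orbitals. Partner A has the HOMO of partner A at -6.0 eV at B3LYP-D3(BJ)/def2-SVP and the LUMO of partner A at -2.6 eV at B3LYP-D3(BJ)/def2-SVP. Partner B has the HOMO of partner B at -6.9 eV at B3LYP-D3(BJ)/def2-SVP and the LUMO of partner B at -1.9 eV at B3LYP-D3(BJ)/def2-SVP. Across the two partners, the gap from the HOMO of partner A to the LUMO of partner B at B3LYP-D3(BJ)/def2-SVP, 4.1 eV, and the gap from the HOMO of partner B to the LUMO of partner A at B3LYP-D3(BJ)/def2-SVP, 4.3 eV, are about the same.

Now the height of the step. Unless something else is named, barriers are counted from the complex of the two partners and given in free energy (low modes after Grimme, 1 M), in the gas phase, at ωB97M-V/def2-TZVP//B3LYP-D3(BJ)/def2-SVP. Does the medium move the barrier? At B3LYP-D3(BJ)/def2-SVP, in electronic energy, the SMD (solvation model based on density) continuum model of acetonitrile in place of the gas phase moves the barrier, counted from the separated molecules, by 0.0 kcal/mol: the two values count as about the same. For the other solvent, at B3LYP-D3(BJ)/def2-SVP, in electronic energy, the SMD (solvation model based on density) continuum model of toluene in place of the gas phase moves the barrier, counted from the separated molecules, by 0.7 kcal/mol: the two values count as about the same. The next question is how the height depends on the method. Level after level on the same structures (the saddle point and the minima on both sides, from B3LYP-D3(BJ)/def2-SVP), the barrier in free energy (low modes after Grimme, 1 M) above the complex of the two partners in the gas phase reads 6.9 kcal/mol at B3LYP-D3(BJ)/def2-SVP, 7.8 kcal/mol at M06-2X/6-311+G(d,p), 8.0 kcal/mol at M06-2X/def2-TZVP, 5.5 kcal/mol at PBE0-D3(BJ)/def2-SVP and 7.8 kcal/mol at ωB97M-V/def2-TZVP. The blind forecast of 13.0 kcal/mol for the barrier in free energy (low modes after Grimme, 1 M) above the complex of the two partners at ωB97M-V/def2-TZVP//B3LYP-D3(BJ)/def2-SVP in the gas phase was 5.2 kcal/mol too high. Over the full path, the calculation has a reaction energy of -62.9 kcal/mol in free energy (low modes after Grimme, 1 M) between the minima at the two ends of the path at ωB97M-V/def2-TZVP//B3LYP-D3(BJ)/def2-SVP in the gas phase.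

The geometry of the saddle point comes next. The transition state is the s-cis one: the oxygen of the non-reacting carbonyl group on C9 stands on the same side of its bond to C9 as the double bond C7-C9. The optimised structure has a C6-C7 distance of 2.27 Å at the transition state. The forecast of 2.15 Å for C6-C7 was 0.12 Å too short, which counts as a hit. Its other forming bond shows a C8-C9 distance of 2.76 Å. On that distance, the forecast of 2.55 Å for C8-C9 was 0.21 Å too short. For comparison, the finished ring carries a C6-C7 distance of 1.53 Å at the product end of the path and a C8-C9 distance of 1.54 Å.

Distances alone leave the electrons out of account. The bond orders are of Wiberg's kind, in the IAO basis and the charges are IAO charges, at B3LYP-D3(BJ)/def2-SVP. The saddle point has C6-C7 with a bond order of 0.28 at the transition state and C8-C9 with a bond order of 0.13. Within the two partners, the same structure holds C7-C9 with a bond order of 1.56 and C8-N3 with a bond order of 1.52. Charge also passes between the molecules: partner A has given up 0.20 e of charge at the transition state, and partner B has taken up 0.20 e of charge at the transition state. Atom by atom, the computed path has a charge of -0.01 e on C6 at the reactant end of the path and a charge of 0.08 e on C6 at the transition state. The methylene end has a charge of -0.28 e on C8 at the reactant end of the path and a charge of -0.22 e on C8 at the transition state.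

How far have the forming bonds come? C6-C7 has made 28% of its change in bond order, and C8-C9 has made 13% of its change in bond order. The two forming bonds have made 21% of their change in bond order on average. The blind forecast that the transition state would be early holds: this is an early transition state.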